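`[H]/N=[C:3](/C)[O:6][CH:9]1C[NH:4]1`

How do the bonds N4-C3, C3-O6, N4-C9 and C9-O6 change in `[H]/N=[C:3](/C)[O:6][CH:9]1C[NH:4]1>>[H]/N=[C:3](/C)[NH:4]C[CH:9]=[O:6]`, and what barrier does this step have?

The bonds that change in this step: a carbon-nitrogen bond forms, a carbon-nitrogen bond breaks, a carbon-oxygen bond breaks and a carbon-oxygen single bond becomes a double bond; the members of its class, steps that start from one molecule, drawn from two public data sets and recomputed here, share this pattern. For the class it counts which bonds change and which of them share an atom, nothing else in the molecule; no member has more than 10 non-hydrogen atoms.

Take the reactant and read it atom by atom. It holds a three-membered ring made of N4, C9 and a methylene carbon. N4 carries one hydrogen and is bonded to C9 and to that methylene carbon. C9 carries one hydrogen and, outside the ring, O6. O6 is a bridge, with one single bond to C9 and another to C3. At the far end of that bridge, C3 bears a methyl group and has a double bond to a nitrogen that carries one hydrogen. N4 reaches C3 only through C9 and O6, and the new bond N4-C3 closes a short cut across that path. At the saddle point the reacting atoms N4, C3, O6 and C9 form a ring of four atoms. In the same step C3-O6 breaks, N4-C9 breaks and C9-O6 rises to a double bond. The product is an open chain: C3 now bears N4 in place of O6, N4 links C3 to the methylene carbon, and C9 is an aldehyde carbon with one hydrogen and a double bond to O6.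

Electronic energies in the gas phase, barriers from the minimum at the reactant end of the path; both levels on geometries from B3LYP-D3(BJ)/def2-SVP. At B3LYP-D3(BJ)/def2-SVP this step's barrier is 43.7 kcal/mol, at ωB97M-V/def2-TZVP 45.5 kcal/mol: a move by +1.8 kcal/mol. Of its class 128 steps are computed alike: for them that move has a median of +1.0 kcal/mol, and eight of ten lie between -1.4 kcal/mol and +4.9 kcal/mol: this step lies inside that span. The class moves by +1.0 kcal/mol in the median, by less than its allowance; on a single step the median may help or not; for a next step of this class computed alike, add the class's median to its barrier at B3LYP-D3(BJ)/def2-SVP and allow 3.9 kcal/mol either way for the barrier at ωB97M-V/def2-TZVP: of the steps counted, eight of ten or more bear that out. Taken as it is, this step's barrier at B3LYP-D3(BJ)/def2-SVP misses the one at ωB97M-V/def2-TZVP by 1.8 kcal/mol; with the median added it reads 44.7 kcal/mol and misses by 0.8 kcal/mol: within the allowance. This step belongs to the 128 steps counted.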